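Read off the drawing, the groups on the reacting atoms come at the start of this case. The reaction as drawn is `CC[C:6]1=[CH:3][C:8](=O)[C@H:2]1Cl>>CC/[C:6]([CH:3]=[C:8]=O)=[CH:2]\Cl`. The reactant `CCC1=CC(=O)[C@H]1Cl` is a ring of four carbon atoms, with one carbon-carbon double bond and one carbonyl group inside that ring, an ethyl group and a chlorine atom as its substituents. As drawn, from left to right, this step is an electrocyclic ring opening of a cyclobutenone to a vinylketene.

Atom by atom, the reactant reads as follows. C6 bears the ethyl group, is doubly bonded to C3 and singly bonded to C2. C3 bears one hydrogen and stands between C6 and C8. C8 is the carbonyl carbon: it bears the oxygen, carries no hydrogen, and is singly bonded to C3 and to C2. C2 bears the chlorine and one hydrogen, and it is the stereocentre of the molecule as drawn. The bond between C8 and C2 therefore joins the carbonyl carbon to the chlorine-bearing carbon, and the ethyl group sits on C6, the ring neighbour of C2 on the opposite side from C8.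

The product is the vinylketene `CC/[C:6]([CH:3]=[C:8]=O)=[CH:2]\Cl`, an open chain with the same atoms as the reactant. Four bonds differ between the two drawings. C8-C2 breaks, and it is the one bond of the step that does so; no bond forms between atoms that were unbonded in the reactant. C8-C3 rises to a double bond, so C8 ends up doubly bonded to both C3 and the oxygen. C6-C2 rises to a double bond, and C3-C6 drops to a single bond. The chlorine-bearing carbon C2 thus becomes the end of a new alkene unit, and its stereocentre is gone; the product drawing specifies a configuration about C6-C2 in its place. The substituents keep their places across the arrow: the ethyl group on C6, the chlorine and a hydrogen on C2, a hydrogen on C3.

Energies are electronic, at B3LYP-D3(BJ)/def2-SVP in the gas phase, counted from the minimum at the reactant end of the path; how far a bond has come means the share made of its change in Wiberg bond order between the path's two ends. The barrier comes to 22.1 kcal/mol, the reaction energy to -1.0 kcal/mol. The saddle point in numbers: C8-C2 2.10 Å (bond order 0.41). The breaking bond has come 57% of its way at the saddle point; the 632 steps of its class computed alike show a median of 59%, eight of ten between 56% and 63%: this step lies at the lower edge of that span, within a point of its end. Halved at the median of their reaction energies, -1.5 kcal/mol, these steps show a median of 58% at the saddle points of the half with the lower reaction energies and of 60% in the other half: in this class the bonds have come less far at the saddle points of the steps with the lower reaction energies; this step is of the half with the higher reaction energies. Three classes computed alike, in the order of their median reaction energies, each with that median and with the median of how far the bonds have come at its saddle points: a 1,3-dipolar cycloaddition of a diazo compound to an alkyne, 233 steps: -44.0 kcal/mol, 27%; a 1,3-dipolar cycloaddition of an azimine to an alkene, 45 steps: -26.9 kcal/mol, 39%; this step's class, 632 steps: -1.5 kcal/mol, 59%. A next step of this step's class has 4 points to allow for around the class's median: eight of ten or more of its steps keep within that; less far the lower that next step's reaction energy.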